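The forecaster thought first of the ylide in `c1ccc([C:4]#[N+:7][CH2-:1])cc1.Fc1cc(F)cc([C:3]#[CH:2])c1>>Fc1cc(F)cc([C:3]2=[CH:2][CH2:1][N:7]=[C:4]2c2ccccc2)c1`, picturing a carbanionic methylene end at C1 and a nitrilium carbon at C4. The step drawn here, read from left to right, is a 1,3-dipolar cycloaddition of a nitrile ylide to an alkyne. Partner A is `[CH2-:1][N+:7]#[C:4]c1ccccc1`, which bears C1, C4 and N7, and partner B is `[CH:2]#[C:3]c1cc(F)cc(F)c1`, which bears C2 and C3. As drawn, C1 carries the formal negative charge of partner A and N7 its formal positive charge. C4 bears a phenyl ring. In partner B the triple bond joins the terminal carbon C2 to C3, and C3 bears a difluorophenyl ring. Two new bonds are drawn, C4-C3 and C1-C2. The product holds a five-membered ring.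

The forecaster judged the ylide to be a very electron-rich dipole. It reasoned that donation from the highest occupied orbital of the ylide into the empty pi orbital of the alkyne would govern the step. The forecaster argued that the two fluorine atoms would pull electron density out of the triple bond through the ring. That should lower the empty orbital and make the alkyne a better acceptor. The forecaster expected a low barrier for a dipole of this type.

The forecaster reasoned that C1 would be the most nucleophilic site of the dipole, probably mistakenly, since in a nitrile ylide of this kind that site is usually the nitrile carbon, here C4. It reasoned that C2 would carry the larger coefficient of the acceptor orbital because the aryl group on C3 should spread density away from it. The carbon C4 would still have to bend. The forecaster concluded that C1-C2 should be the shorter of the two forming bonds at the transition state and that C4-C3 should be the longer. The forecaster expected an early transition state because the barrier should be low and the reaction strongly exothermic. Both forming bonds should still be long at that point.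

From here the calculation speaks. For this step, the level is ωB97M-V/def2-TZVP//B3LYP-D3(BJ)/def2-SVP in the gas phase and the energies are given in electronic energy, unless something else is named; a barrier is counted from the separated molecules. The calculation assigns the step a reaction energy in electronic energy between the separate, relaxed molecules of the two sides at ωB97M-V/def2-TZVP//B3LYP-D3(BJ)/def2-SVP in the gas phase that comes to -95.8 kcal/mol. Next comes the climb to the transition state. With the saddle point and the minima on both sides kept as optimised at B3LYP-D3(BJ)/def2-SVP, the barrier in electronic energy above the separated molecules in the gas phase comes to 3.5 kcal/mol at B3LYP-D3(BJ)/def2-TZVP, 4.9 kcal/mol at M06-2X/6-31G(d), 7.6 kcal/mol at ωB97X-D/def2-TZVP and 7.2 kcal/mol at ωB97M-V/def2-TZVP. The blind forecast of 9.5 kcal/mol for the barrier in electronic energy above the separated molecules at ωB97M-V/def2-TZVP//B3LYP-D3(BJ)/def2-SVP in the gas phase lies 2.3 kcal/mol over the calculated value.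

Now the geometry. The path ends with C4-C3 measuring 1.50 Å at the product end of the path, and the optimised transition state has C4-C3 measuring 2.67 Å at the transition state. The forecast of 2.75 Å for C4-C3 is 0.08 Å longer than the calculated value and counts as a hit. The other new ring bond ends the path with C1-C2 measuring 1.50 Å at the product end of the path, and the transition state has C1-C2 measuring 2.34 Å at the transition state. The forecast of 2.25 Å for C1-C2 is 0.09 Å shorter than the calculated value and counts as a hit.

A second measure of the same structure is the bond order. Bond orders are Wiberg bond orders in the IAO basis and charges are IAO charges, at B3LYP-D3(BJ)/def2-SVP. The transition state carries a C4-C3 bond order of 0.11 at the transition state and a C1-C2 bond order of 0.27. C4-C3 stands at 10% of its change in bond order, and C1-C2 stands at 26% of its change in bond order. On average the two forming bonds stand at 18% of their change in bond order. The transition state also has a C3-C2 bond order of 2.58 and a C1-N7 bond order of 1.35. The carbon bearing the phenyl ring starts from a charge of -0.08 e on C4 at the reactant end of the path and comes to a charge of 0.13 e on C4 at the transition state.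

Last comes the position of the transition state on the path. The blind forecast that the transition state would be early holds: the saddle point is early.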